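The 3-chlorophenyl member: `CC(C)(c1cccc(Cl)c1)[C:4]#[CH:3].C[S:7][OH:8]>>CC(C)(c1cccc(Cl)c1)/[CH:4]=[CH:3]/[S@:7](C)=[O:8]`

The trifluoroacetyl member: `CC(C)(C(=O)C(F)(F)F)[C:4]#[CH:3].C[S:7][OH:8]>>CC(C)(C(=O)C(F)(F)F)/[CH:4]=[CH:3]/[S@@:7](C)=[O:8]`

As drawn, from left to right, either reaction is a syn addition of a sulfenic acid to an alkyne over five centres, giving the vinyl sulfoxide.

Both reactions share one reacting core. The alkyne is terminal: C3 is its end carbon and carries a hydrogen, and C4 is its inner carbon. The partner in both is the same sulfenic acid, in which S7 carries a methyl group and O8, and O8 carries H8. In the same step, two bonds form, C4-H8 and C3-S7, and one breaks, O8-H8. C4-C3 is drawn as a triple bond in the alkyne and as a double bond in the product. S7 keeps its methyl group and stays bonded to O8, and that sulfur-oxygen link is drawn double in the product.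

C4 is bonded to a quaternary carbon that also bears two methyl groups, and this carbon carries the one group that is changed. In the 3-chlorophenyl member, that group is a benzene ring with a chlorine atom meta to the point of attachment. In the trifluoroacetyl member, it is a carbonyl group bearing a trifluoromethyl group. The changed group therefore sits on the atom next to C4 and is attached two bonds away from that reacting carbon. The 3-chlorophenyl member gives the vinyl sulfoxide `C[S@:7](=[O:8])/[CH:3]=[CH:4]/C(C)(C)c1cccc(Cl)c1`, and the trifluoroacetyl member gives the vinyl sulfoxide `C[S@@:7](=[O:8])/[CH:3]=[CH:4]/C(C)(C)C(=O)C(F)(F)F`. In each product, S7 and the quaternary carbon stand trans across the double bond.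

All barriers here are electronic energies from one level, B3LYP-D3(BJ)/def2-SVP; a gap is called only where it is larger than 1.0 kcal/mol; both media use one set of geometries, optimised in the gas phase; either member's barrier starts from the separated molecules.

In the gas phase the calculation gives 8.5 kcal/mol for the 3-chlorophenyl member and 6.4 kcal/mol for the trifluoroacetyl member; between the two lies a gap of 2.1 kcal/mol, the trifluoroacetyl member being the lower.

The 3-chlorophenyl member comes to a barrier of 10.1 kcal/mol in a conductor-like polarizable continuum model of toluene, the trifluoroacetyl member to one of 8.2 kcal/mol, a gap of 1.9 kcal/mol with the trifluoroacetyl member as the lower.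

The 3-chlorophenyl member's barrier moves by +1.6 kcal/mol from the gas phase to the conductor-like model of toluene, the trifluoroacetyl member's by +1.8 kcal/mol; the trifluoroacetyl member's barrier less the 3-chlorophenyl member's makes a gap of -2.1 kcal/mol before the change and of -1.9 kcal/mol after, a move of 0.2 kcal/mol.

Across 274 counted pairs of 197 reactions in this class, by size, the median move is 1.8 kcal/mol for a barrier and 0.2 kcal/mol for a gap, and eight gaps of ten move by 0.4 kcal/mol or less; of the 119 pairs whose gap is called in the gas phase, the order in the conductor-like model of toluene is the same in 111, the reverse in none and too close to call in 8; this pair is one of those counted.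

With a further pair of the class in view, the estimate of the gap in the conductor-like model of toluene is the gap in the gas phase, to within 0.4 kcal/mol in eight cases of ten; a barrier by itself moves by 1.8 kcal/mol in the median, at least twice as far as a gap (0.2 kcal/mol); none of these numbers says how accurate the continuum model is.

For this pair the gap's move is 0.2 kcal/mol: within the 0.4 kcal/mol that covers eight cases of ten; the trifluoroacetyl member has the lower barrier in the gas phase and in the conductor-like model of toluene alike: the order holds.

How often such an estimate holds was counted on some computed cases of the class; for further cases it may hold less often.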